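Start with the bonds. I read them off `C=[C:5]([C:6](C)=O)/[C:1](C)=[C:3](/C)N>>C=[C:5]=[C:1](C)[C:3](C)(N)[C:6](C)=O`. In the reactant `C=[C:5]([C:6](C)=O)/[C:1](C)=[C:3](/C)N`, C6 is the carbon of the acetyl group, and it hangs on C5. In the product `C=[C:5]=[C:1](C)[C:3](C)(N)[C:6](C)=O`, the same C6 sits on C3, next to the amino group. So C6-C3 forms and C6-C5 breaks. The acetyl group walks from one end of the chain C5, C1, C3 to the other. In the drawings C5-C1 rises to a double bond. C1-C3 drops to a single bond. C5 then carries two double bonds in a row, an allene. The reacting atoms C6, C5, C1 and C3 form a ring of four atoms at the transition state.

Which other reactions change the same bonds? I want a set to lean on before I look at my own case.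

What makes these reactions one class: C6-C3 forms, C6-C5 breaks, and C5-C1 and C1-C3 change their bond order; one reactant molecule; the RGD1 data set, computed anew at B3LYP-D3(BJ)/def2-SVP. Nothing else is shared by rule. The numbers of the class are counted over 55 of the reactions of this class from the RGD1 data set that we have computed anew, each with a path of our own that joins its two ends.

Lengths come before energies. How long is the forming bond at such saddle points? The set shows a median C6-C3 length of 1.96 Å at the transition states of the class. And the breaking bond? Its spread runs from a 10th-percentile C6-C5 length of 1.76 Å to a 90th-percentile C6-C5 length of 2.33 Å.

Now I turn the set on my own molecule. What does it say for the forming bond? Here the class card's estimate of 1.95 Å for C6-C3 at the transition state, made without this reaction, came out 0.18 Å too short. What does it say for the breaking bond? There the class card's estimate of 1.94 Å for C6-C5 at the transition state, made without this reaction, came out 0.15 Å too short. The optimised saddle point itself has lengths of 2.13 Å for C6-C3 and 2.09 Å for C6-C5 at the transition state. Which of the two is the longer one? In the calculation, C6-C3 at the transition state, 2.13 Å, is longer than C6-C5, 2.09 Å.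

Length alone does not tell me how far a bond has changed. For that I go to bond orders, and the bond orders are of Wiberg's kind, in the IAO basis, at B3LYP-D3(BJ)/def2-SVP. Which bond has moved further? By that count C6-C5 is further along than C6-C3 at the transition state. Where on the path does the saddle point sit? By the same reading, the transition state is central.

Now the energies. A convention to begin with: what follows is electronic energy at ωB97M-V/def2-TZVP on geometries from B3LYP-D3(BJ)/def2-SVP in the gas phase wherever nothing else is named, with each barrier counted from the minimum at the reactant end of the path.

How high do barriers in this set run? My anchor is a median barrier of the class of 66.0 kcal/mol in electronic energy above the minimum at the reactant end of the path. The upper end of the spread is marked by a 90th-percentile barrier of the class of 89.3 kcal/mol.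

How good is such a median as a forecast? Tested on its own set, the card shows a mean absolute error of 13.1 kcal/mol for the card's own estimate of the barrier in electronic energy (the median of the other members), each member left out in turn. How often does it land close? By the count, for 7% of the members the left-out estimate lies within two kcal/mol of the calculated barrier.

What did it say for my reaction? As it came out, the class card's estimate of 65.7 kcal/mol for the barrier in electronic energy above the minimum at the reactant end of the path at ωB97M-V/def2-TZVP//B3LYP-D3(BJ)/def2-SVP in the gas phase, made without this reaction, came out 10.3 kcal/mol too low.

Then the case itself. Where does the product end lie? The path ends with a reaction energy of 15.0 kcal/mol in electronic energy between the minima at the two ends of the path at ωB97M-V/def2-TZVP//B3LYP-D3(BJ)/def2-SVP in the gas phase. And the climb for the acetyl shift comes out as a barrier of 76.0 kcal/mol in electronic energy above the minimum at the reactant end of the path at ωB97M-V/def2-TZVP//B3LYP-D3(BJ)/def2-SVP in the gas phase.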